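Which bonds form and which change between the labelled atoms in `O=c1o[cH:1][cH:5][cH:7][c:4]1F.[CH:2]#[CH:9]>>O=C1O[C@H:1]2[CH:5]=[CH:7][C@:4]1(F)[CH:2]=[CH:9]2`? As drawn, from left to right, this step is a Diels-Alder reaction of a 2-pyrone with an alkyne.

The ring oxygen sits on C1, the fluorine sits on C4, and the carbonyl carbon of the ester group stands next to C4. Each alkyne carbon, C2 and C9, carries one hydrogen. On the left stand two molecules: the pyrone, a six-membered ring of five carbons and one oxygen, and acetylene. On the right stands one molecule, a bicyclic lactone with C1 and C4 as its bridgeheads. Three bridges span these two atoms: C5 and C7, C2 and C9, and the carbon and oxygen of the ester group.

Two new bonds join the two molecules: C4-C2 forms and C1-C9 forms. No bond breaks outright. C2-C9, a triple bond on the left, is a double bond on the right. Written with alternating bonds, the pyrone ring has double bonds at C5-C1 and C4-C7, and each of them drops to a single bond. C7-C5, single in that writing, rises to a double bond. C1 and C4 each have a double bond on the left, carry only single bonds on the right, and are drawn there as stereocentres.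

In this class two molecules become one; both reaction energies are differences between the separate, relaxed molecules of the two sides, product side less reactant side; everything here is at B3LYP-D3(BJ)/def2-SVP in the gas phase, the geometries and harmonic frequencies too. For this step the calculation gives a reaction energy of -38.7 kcal/mol in electronic energy and of -34.2 kcal/mol with zero-point energy: its correction is +4.5 kcal/mol. Zero-point energy is what vibrations hold even at absolute zero; one molecule made from two has more vibrations than the two had together. Over 22,029 computed steps of every class in which two molecules become one (up to 28 non-hydrogen atoms), the middle one of the corrections is +4.5 kcal/mol; four in five stay between +3.4 kcal/mol and +5.6 kcal/mol; for a similar step of a class not counted here: add 4.5 kcal/mol to its electronic reaction energy; margin 1.1 kcal/mol. That count is mostly of cycloadditions, though, and a whole class of any kind can lie outside its margin. For the 389 steps counted in this class alone the correction has a median of +4.1 kcal/mol and spans +3.7 kcal/mol to +4.6 kcal/mol in four cases of five; this step lies inside that range. The class's rule gives a further step's reaction energy with zero-point energy as its electronic reaction energy plus 4.1 kcal/mol, give or take 0.5 kcal/mol, as far as that range reaches from the median; the two margins come from how far the corrections scatter; the error of the level itself is in neither. For this step the coarser estimate, -34.2 kcal/mol, meets the computed value to the tenth. The class's rule on this step: -38.7 kcal/mol plus 4.1 kcal/mol gives -34.6 kcal/mol, 0.4 kcal/mol from the computed -34.2 kcal/mol, inside the class's margin of 0.5 kcal/mol; on this step the rule by the count of molecules is the closer of the two.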